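`CC(C)(C)/[CH:7]=[CH:1]/[CH2:4][SiH:5](C)C>>CC(C)(C)[C@H:7]([SiH:5](C)C)[CH:1]=[CH2:4]`

`CO/[CH:7]=[CH:1]/[CH2:4][SiH:5](C)C>>CO[C@@H:7]([CH:1]=[CH2:4])[SiH:5](C)C`

The two reactions drawn here belong to one class: read from left to right, each is a 1,3-silyl shift of an allylsilane.

The single change between the two structures is the group on C7: the tert-butyl member carries a tert-butyl group there, and the methoxy member carries a methoxy group, attached through its oxygen. Each molecule is an open chain of three carbons, C7, C1 and C4, with a trans double bond between C7 and C1 and a methylene at C4. That methylene carries the silicon atom Si5, which bears one hydrogen and two methyl groups. In both reactions, Si5-C7 forms and Si5-C4 breaks. C4-C1 rises to a double bond, and C1-C7 drops to a single bond. The changed group thus stands directly on a reacting atom: C7 is the carbon that takes on silicon, and it lies two atoms along the chain from C4, the carbon that gives silicon up. In the product of the tert-butyl member, C7 is a stereocentre bearing hydrogen, the tert-butyl group, the dimethylsilyl group and a vinyl group built from C1 and C4. In the product of the methoxy member, C7 is a stereocentre bearing hydrogen, the methoxy group, the dimethylsilyl group and that vinyl group, so oxygen and silicon share one carbon.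

No structure is optimised anew for either level: the geometries are those of B3LYP-D3(BJ)/def2-SVP; gaps of 1.0 kcal/mol or less are left uncalled; a barrier means, for both members, the height above the reactant at its lowest located minimum; the kind of energy and the medium stay the same throughout: electronic energy, in the gas phase. At M06-2X/def2-TZVP, the tert-butyl member has a barrier of 49.0 kcal/mol and the methoxy member one of 54.5 kcal/mol; the gap is 5.5 kcal/mol, and the lower barrier is the tert-butyl member's. At ωB97M-V/def2-TZVP one finds a barrier of 49.9 kcal/mol for the tert-butyl member and of 55.5 kcal/mol for the methoxy member: the tert-butyl member has the lower barrier, by 5.6 kcal/mol. Going from M06-2X/def2-TZVP to ωB97M-V/def2-TZVP, the barrier of the tert-butyl member moves by +0.9 kcal/mol, that of the methoxy member by +1.0 kcal/mol; taken as the methoxy member's barrier less the tert-butyl member's, the gap is +5.5 kcal/mol at M06-2X/def2-TZVP and +5.6 kcal/mol at ωB97M-V/def2-TZVP, a move of 0.1 kcal/mol. Among 245 counted pairs that 186 reactions of the class form, barriers move by 1.4 kcal/mol in the median, gaps by 0.2 kcal/mol, each taken without its sign; in eight of ten pairs the gap moves by 0.6 kcal/mol at most; the order that is called at M06-2X/def2-TZVP, in 153 pairs, stands at ωB97M-V/def2-TZVP in 140, is turned round in none and is too close to call in 13; the count takes in this pair too. For a further pair of this class, what the gap is at M06-2X/def2-TZVP serves as the estimate at ωB97M-V/def2-TZVP, and eight of ten stay within 0.6 kcal/mol of that; the barriers themselves move at least twice as far: 1.4 kcal/mol in the median against 0.2 kcal/mol; these numbers leave aside how near either level comes to the truth. Worked on this pair: a move of 0.1 kcal/mol, within the allowance of 0.6 kcal/mol; the order of the two holds, with the tert-butyl member the lower at M06-2X/def2-TZVP as at ωB97M-V/def2-TZVP.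

How often such an estimate holds was counted on some computed cases of the class; for further cases it may hold less often.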